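`C[Si](C)(C)/[CH:2]=[CH:5]\[CH:4]=[CH2:8].FC(F)[CH:6]=[O:9]`

I start with what is drawn. A trimethylsilyl group sits on C2, one end of the diene. The other end, C8, is a bare methylene. The aldehyde carbon C6 carries a difluoromethyl group and is double-bonded to O9. The step as drawn is `C[Si](C)(C)/[CH:2]=[CH:5]\[CH:4]=[CH2:8].FC(F)[CH:6]=[O:9]>>C[Si](C)(C)[C@@H:2]1[CH:5]=[CH:4][CH2:8][C@@H:6](C(F)F)[O:9]1`.

The step drawn here, read from left to right, is a hetero-Diels-Alder reaction of a diene with a heterodienophile.

I commit to the bookkeeping. C8-C6 forms. C2-O9 forms. C6-O9, C2-C5 and C4-C8 each drop to a single bond. C4-C5 rises to a double bond. The product ring has six atoms, with O9 as its one heteroatom.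

How high should the climb be? The forecaster reasoned that the two fluorines should lower the aldehyde's empty orbital. The forecaster reasoned that the silyl group should raise the diene's filled orbital. That pairing should help the barrier. The forecaster thought that weaker overlap at the carbonyl oxygen should push the barrier up, and that the silyl group should penalise the reactive shape of the cis diene. What about the overall energy? The forecaster reasoned that two sigma bonds should replace two pi bonds, and that lost diene conjugation should count against that gain. It expected the product to lie below the reactants in energy.

Now I need a convention. Unless something else is named, an energy here is an electronic energy at ωB97M-V/def2-TZVP on geometries from B3LYP-D3(BJ)/def2-SVP in the gas phase and a barrier is counted from the separated molecules. The calculation finds a barrier that comes to 21.3 kcal/mol in electronic energy above the separated molecules at ωB97M-V/def2-TZVP//B3LYP-D3(BJ)/def2-SVP in the gas phase. The blind forecast of 23.0 kcal/mol for the barrier in electronic energy above the separated molecules at ωB97M-V/def2-TZVP//B3LYP-D3(BJ)/def2-SVP in the gas phase lies 1.7 kcal/mol over the calculated value and counts as a hit.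

Next I change the kind of energy, one term at a time. Zero-point energy brings a barrier that comes to 23.3 kcal/mol in electronic energy with zero-point energy above the separated molecules at ωB97M-V/def2-TZVP//B3LYP-D3(BJ)/def2-SVP in the gas phase.

The enthalpy of activation is the heat content of the saddle point minus that of the separated molecules. Here I get a barrier that comes to 22.3 kcal/mol in enthalpy above the separated molecules at ωB97M-V/def2-TZVP//B3LYP-D3(BJ)/def2-SVP in the gas phase.

Free energy is my next stop, with a barrier that comes to 37.5 kcal/mol in free energy (harmonic, 1 atm) above the separated molecules at ωB97M-V/def2-TZVP//B3LYP-D3(BJ)/def2-SVP in the gas phase. Treating the low modes differently gives a barrier that comes to 38.0 kcal/mol in free energy (low modes after Grimme, 1 atm) above the separated molecules at ωB97M-V/def2-TZVP//B3LYP-D3(BJ)/def2-SVP in the gas phase. Then I switch the standard state and note a barrier that comes to 35.6 kcal/mol in free energy (harmonic, 1 M) above the separated molecules at ωB97M-V/def2-TZVP//B3LYP-D3(BJ)/def2-SVP in the gas phase. With both changes in place, I arrive at a barrier that comes to 36.1 kcal/mol in free energy (low modes after Grimme, 1 M) above the separated molecules at ωB97M-V/def2-TZVP//B3LYP-D3(BJ)/def2-SVP in the gas phase.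

Now I turn to the level of theory. Keeping the structures of the saddle point and of the minima on both sides as B3LYP-D3(BJ)/def2-SVP gave them, the barrier in electronic energy above the separated molecules in the gas phase is 14.5 kcal/mol at B3LYP-D3(BJ)/def2-SVP, 19.1 kcal/mol at M06-2X/6-311+G(d,p), 21.3 kcal/mol at ωB97X-D/6-311+G(d,p) and 21.3 kcal/mol at ωB97M-V/def2-TZVP. I take the two shifts one by one. Set against B3LYP-D3(BJ)/def2-SVP, M06-2X/6-311+G(d,p)//B3LYP-D3(BJ)/def2-SVP raises the barrier, counted from the separated molecules, by 4.6 kcal/mol; both barriers are in electronic energy in the gas phase. Set against B3LYP-D3(BJ)/def2-SVP, ωB97X-D/6-311+G(d,p)//B3LYP-D3(BJ)/def2-SVP raises the barrier, counted from the separated molecules, by 6.8 kcal/mol; both barriers are in electronic energy in the gas phase.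

Last, I look at where the step leads. The path has a reaction energy of -31.5 kcal/mol in electronic energy between the minima at the two ends of the path at B3LYP-D3(BJ)/def2-SVP in the gas phase. It also has a reaction energy of -33.4 kcal/mol in electronic energy between the minima at the two ends of the path at ωB97M-V/def2-TZVP//B3LYP-D3(BJ)/def2-SVP in the gas phase. The step shows a reaction energy of -32.6 kcal/mol in electronic energy between the separate, relaxed molecules of the two sides at ωB97M-V/def2-TZVP//B3LYP-D3(BJ)/def2-SVP in the gas phase. The blind forecast of -21.0 kcal/mol for the reaction energy in electronic energy between the separate, relaxed molecules of the two sides at ωB97M-V/def2-TZVP//B3LYP-D3(BJ)/def2-SVP in the gas phase lies 11.6 kcal/mol over the calculated value.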